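Begin with what the forecaster could see: the reaction as drawn, `CC[C@H:6]([CH2:5]C1OCCO1)[O:1][C:3](SC)=[S:2]>>CC/[CH:6]=[CH:5]\C1OCCO1.CS[C:3](=[O:1])[SH:2]`.

As drawn, from left to right, this step is a Chugaev elimination.

It also saw which bonds change, the level and the medium. What could it not see? Any number of the calculation. So read the drawing as it had to. C3 carries S2, O1 and a sulfur bearing a methyl group. O1 joins C3 to C6, and C6 is bonded to C5. C5 carries H5 and a five-membered ring with two oxygens. H5-S2 forms, and H5-C5 and C6-O1 break. C5-C6 rises to a double bond, O1-C3 rises to a double bond, and C3-S2 drops to a single bond.

What could you build on that alone? The forecaster pictured S2 reaching back for H5 through a six-membered ring. It reasoned that the secondary carbon C6 should tolerate partial positive character as C6-O1 stretches, and that this should ease the barrier somewhat. It argued that the ring on C5 should make H5 slightly more acidic and ease its transfer. The geometry leading to the cis alkene was expected to push the barrier back up. The forecaster inferred its figure for the barrier from these effects.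

And the lengths? The forecaster assumed that hydrogen transfer between carbon and sulfur would run roughly midway. H5-C5 should be clearly stretched, and H5-S2 should still be long beside a finished sulfur-hydrogen bond. The forecaster concluded that H5 would be partly across and C6-O1 partly broken, so the transition state should sit near the middle of the path.

Now open the calculation, and start at C5. The optimised structures have H5-C5 measuring 1.10 Å at the reactant end of the path and H5-C5 measuring 1.24 Å at the transition state. The forecast of 1.38 Å for H5-C5 is 0.14 Å longer than the calculated value.

Turn to the sulfur side, where you find H5-S2 measuring 1.35 Å at the product end of the path and H5-S2 measuring 1.81 Å at the transition state. The forecast of 1.62 Å for H5-S2 is 0.19 Å shorter than the calculated value.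

And the carbon-oxygen bond? There you read C6-O1 measuring 1.45 Å at the reactant end of the path and C6-O1 measuring 2.22 Å at the transition state. How do H5 and O1 lie across C5-C6? The computed structure has an angle H5-C5-C6-O1 of -22° at the transition state.

To judge how far each bond has come, note that charges are IAO charges and bond orders are Wiberg bond orders in the IAO basis, at B3LYP-D3(BJ)/def2-SVP. The bond order of C6-O1 at the transition state, 0.21, is smaller than that of H5-C5, 0.58. The sulfur side stands at an H5-S2 bond order of 0.32 at the transition state. Around these the ring shows a C5-C6 bond order of 1.33, an O1-C3 bond order of 1.59 and a C3-S2 bond order of 1.24.

Put those on a scale for yourself. H5-S2 has covered 32% of the way to its product bond order, and H5-C5 has covered 38% of the way to its product bond order. C6-O1 has covered 76% of the way to its product bond order. On average the three forming and breaking bonds stand at 49% of their change in bond order, and the step has a synchronicity of 0.72 at the transition state. The blind forecast that the transition state would be central holds: this is a central transition state.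

What about the sequence? At the transition state, H5-C5 is less advanced than C6-O1, and at the transition state, C6-O1 is further along than H5-S2. Along the path C6-O1 changes before H5-C5, and along the path H5-S2 lags behind C6-O1. Along the path the bonds change in one stage.

Where do the charges sit? On oxygen you read O1 with a charge of -0.30 e at the reactant end of the path and O1 with a charge of -0.44 e at the transition state. On sulfur you read S2 with a charge of -0.21 e at the reactant end of the path and S2 with a charge of -0.21 e at the transition state.

That leaves the energy. Note the terms: here the level is B3LYP-D3(BJ)/def2-TZVP//B3LYP-D3(BJ)/def2-SVP in the gas phase, energies are told in electronic energy and a barrier is measured from the minimum at the reactant end of the path, save where something else is named. Across the whole step the calculation places a reaction energy of 6.9 kcal/mol at B3LYP-D3(BJ)/def2-TZVP//B3LYP-D3(BJ)/def2-SVP in the gas phase, in electronic energy, between the minima at the two ends of the path. And how high is the climb to the transition state? It comes out as a barrier of 32.5 kcal/mol at B3LYP-D3(BJ)/def2-TZVP//B3LYP-D3(BJ)/def2-SVP in the gas phase, in electronic energy, above the minimum at the reactant end of the path. The blind forecast of 36.0 kcal/mol for the barrier in electronic energy above the minimum at the reactant end of the path at B3LYP-D3(BJ)/def2-TZVP//B3LYP-D3(BJ)/def2-SVP in the gas phase lies 3.5 kcal/mol over the calculated value. For steps of this kind the more reliable ωB97M-V/def2-TZVP puts the barrier about 8 kcal/mol higher than B3LYP-D3(BJ)/def2-TZVP does, which would make it about 40 kcal/mol for this step.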